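How far along its path does the saddle point of this rearrangement lie, and does this step go with others of its class?

Take the structures as drawn, and look at what sits on and next to the reacting atoms in `COc1ccc([C:2]([O:3][CH2:5][CH:4]=[CH2:1])=[S:6])cc1>>COc1ccc([C:2](=[O:3])[S:6][CH2:1][CH:4]=[CH2:5])cc1`. C2 carries a benzene ring, and that ring has a methoxy group para to C2. The same C2 is bonded to O3 by a single bond and to S6 by a double bond. O3 carries the allyl chain, attached through C5. C5 is a methylene group, C4 next to it bears one hydrogen, and C1 is a methylene end, joined to C4 by a double bond. The chain bears no substituent on any of its three carbons. S6 is bonded to C2 alone. In the product the same chain hangs on S6 through C1, and its double bond lies between C4 and C5, while C2 holds O3 by a double bond and S6 by a single bond.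

The step drawn here, read from left to right, is a concerted [3,3] rearrangement of an O-allylic thiono compound to the S-allylic thiolo compound.

One bond forms and one breaks: S6-C1 forms, and O3-C5 breaks. C1 and S6 are unbonded in the reactant, and C5 and O3 are unbonded in the product. So the chain moves from oxygen to sulfur and changes the end by which it is attached. The drawing also moves the double bonds. C2-O3 rises to a double bond, and S6-C2 drops to a single bond. C4-C1 drops to a single bond, and C5-C4 rises to a double bond. The benzene ring and its methoxy group look the same on both sides of the arrow. The atoms touched by these changes are S6, C2, O3, C5, C4 and C1. At the saddle point these reacting atoms form a ring of six atoms, and its shape is a boat: they lie roughly as in the boat form of cyclohexane.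

At B3LYP-D3(BJ)/def2-SVP in the gas phase: electronic energies, counted from the minimum at the reactant end of the path; a bond's progress is the share made of its change in Wiberg bond order between the path's two ends. 27.8 kcal/mol up to the saddle point, -11.2 kcal/mol from end to end of the path. The saddle point in numbers: S6-C1 2.54 Å (bond order 0.34) and O3-C5 1.89 Å (bond order 0.44). There the two forming and breaking bonds have come 43% of their way on the mean; in its class, 205 steps computed alike, the median is 42% and eight of ten lie between 40% and 44%: this step lies at the upper edge of that span, within a point of its end. Up to a reaction energy of -11.7 kcal/mol, their median, these steps make up the more downhill half, with saddle points at a median of 41%; the other half at 43%: 2 points apart, the more downhill half the less far along, but step by step the tie is weak (a correlation of +0.47 between reaction energy and progress; under +0.50): in this class the two halves do not part clearly; this step is of the less downhill half. Three classes computed alike, in the order of their median reaction energies, each with that median and with the median of how far the bonds have come at its saddle points: 126 steps of the kind a 1,3-dipolar cycloaddition of an azomethine imine to an alkene: -37.4 kcal/mol, 31%; this step's own class, 205 steps: -11.7 kcal/mol, 42%; 98 steps of the kind a loss of carbon dioxide from a 1,3,4-oxadiazol-2(3H)-one to a nitrile imine: +38.4 kcal/mol, 69%. Of every 100 steps of this step's class 0 have the bond in S6-C1's place further along at the saddle point, 77 the one in O3-C5's place, and in 23 the two are level or no call can be made; in this step O3-C5 is the further along. Within 2 points of the median of this step's class: there lie eight of ten or more of its steps, and so much a next step of the class has to allow for.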